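Across each step every bond stays in place, and the form at the end is drawn like the form at the start. The energies and geometries were computed with the neural network potential OrbMol v2. The first case is `O=C(C1CN(Cc2cc3cc[cH:6][c:8](-[c:4]4[c:3](ccc[cH:7]4)[CH2:1]C)[c:9]3[s:10]2)C1)O`, compound P, in which a benzene ring carrying an ethyl group is bonded to a benzothiophene; the thiophene ring of that unit bears a methylene link to the nitrogen of an azetidine carboxylic acid. The second is `n1c[c:18]2c(nc[cH:13][c:19]2-[c:12]2[cH:15]ncc[c:14]2[NH2:16])n1-c1ccc(cc1)F`, compound Q, in which an aminopyridine ring is bonded to the pyridine ring of a pyrazole-fused pair, and a fluorophenyl group sits on a pyrazole nitrogen. The drawings are alike at the moving part: in each, the bond runs from an unfused ring to a fused pair of rings, and one of its neighbouring atoms on the fused side is a ring-junction carbon. The step, each time, is a biaryl-type turn through the plane. The drawings differ in what lies at those neighbouring positions, with an ethyl group and a sulfur atom in the first case, and an amino group and a pyrazole CH in the second.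

The ethyl group of compound P holds H1, and S10 is bonded to C9 in the thiophene ring. Around C4-C8 of compound P, C9 belongs to a fused ring, C6 bears a hydrogen, C3 bears a methylene carbon and C7 bears a hydrogen. At the top of the barrier C3 of compound P faces C6 and C7 faces C9. The twist about C4-C8 of compound P reads 1° at the top of the barrier, against about 75° in the starting form and about 75° in the final form, and at the top of the barrier the torsion angle C3-C4-C8-C9 of compound P comes to 179°. Where C3 of compound P passes C6, H1···H6 closes to 1.73 Å at the top of the barrier; at the top of the barrier, where C7 of compound P meets C9, H7···S10 is down to 2.15 Å. C4-C8 of compound P moves from 1.49 Å through 1.51 Å at the top of the barrier to 1.49 Å, and the angle C3-C4-C8 of compound P reads 126° at the top of the barrier, against 122° in the starting form and 121° in the final form. Turning to the energy of this passage, the scale needs stating first. The zero is the starting minimum, with gas-phase electronic energy. The passage takes a climb of 16.2 kcal/mol to the saddle point for compound P. Each barrier comes from one starting conformer only. The end minus the start of compound P is 0.1 kcal/mol, too little to call one the lower. The potential approximates ωB97M-V/def2-TZVPD.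

In compound Q, N16 is bonded to C14 and holds H16, while H13 sits on C13. Around C12-C19 of compound Q, C14 bears an amino group, C15 bears a hydrogen, C18 belongs to a fused ring and C13 bears a hydrogen. Going through the plane brings C14 of compound Q past C13 and C15 past C18. At the top of the barrier the twist about C12-C19 of compound Q comes to 5°; it is about 50° in the starting form and about 50° in the final form. At the top of the barrier, where C14 of compound Q meets C13, H16···H13 is down to 1.78 Å. A turn about N16-C14 of compound Q comes with the motion. The passage here meets a barrier of 11.0 kcal/mol for compound Q. The end minus the start of compound Q is 0.1 kcal/mol, too little to call one the lower. Each molecule has one computed transition state here, and more may exist. Set side by side, the two energies give a direct comparison. Compound Q passes over a barrier 5.2 kcal/mol lower than that of compound P. The azetidine arm of compound P and the fluorophenyl group of compound Q also belong to the drawings, at sites removed from the moving bond. These are different molecules, so a gap in barrier need not come from the axis alone.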